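What the forecaster could see were the structures, the bonds that change, the level and the medium, and what it could not see was any number of the calculation. The step drawn here, read from left to right, is a [2+2] cycloaddition of two ketenes to a 4-alkylidene beta-lactone (the diketene type). Partner A is `O=[C:6]=[CH:3]F`, which bears C3 and C6, and partner B is `CCC(C)=[C:1]=[O:9]`, which bears C1 and O9. Two bonds form, C3-C1 and C6-O9. C3-C6 and C1-O9 each drop to a single bond. The drawn product holds a four-membered ring.

How would the two new bonds share the work? The forecaster reasoned that the terminal carbon of a ketene was its nucleophilic end and that the central carbon was its electrophilic end. It expected the fluorine-bearing C3 to approach the central C1. It thought that C3-C1 would be the well developed bond at the saddle point. It expected C6-O9 to remain only weakly engaged there and to form mainly past the saddle point. The forecaster concluded that the transition state would sit in the middle of the reaction coordinate because one bond would lead and the other would trail.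

How high would the climb be? The forecaster reasoned that fluorine on C3 would dampen the nucleophilicity of that carbon. It reasoned that the ethyl and methyl groups would make C1 less willing to accept the incoming carbon. It judged that the cost of bringing two molecules together would come on top of both effects. The forecaster concluded that these three items would fix the height of the barrier.

Now to the calculation, beginning with the geometry of the saddle point. The optimised structure has C3-C1 measuring 2.06 Å at the transition state. The forecast of 2.10 Å for C3-C1 came out 0.04 Å too long, which counts as a hit. The same structure has C6-O9 measuring 2.16 Å. The forecast of 2.60 Å for C6-O9 came out 0.44 Å too long. The ring then closes with C3-C1 measuring 1.51 Å at the product end of the path and C6-O9 measuring 1.38 Å.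

The charges are IAO charges and the bond orders are of Wiberg's kind, in the IAO basis, at B3LYP-D3(BJ)/def2-SVP. How far has each bond come at the saddle point? The two new bonds stand at a bond order of 0.35 for C3-C1 at the transition state and a bond order of 0.19 for C6-O9. Beside these, the two reacting double bonds stand at a bond order of 1.33 for C3-C6 and a bond order of 1.57 for C1-O9. The two forming bonds have made 27% of their change in bond order on average. The blind forecast that the transition state would be central does not hold: the saddle point is early. Along the reaction coordinate, along the path C3-C1 changes before C6-O9, and along the path the bonds change in one stage.

What does it take to bring the partners into this geometry? Barriers are counted from the separated molecules; unless something else is named they are given in free energy (harmonic, 1 M), in the gas phase, at ωB97M-V/def2-TZVP//B3LYP-D3(BJ)/def2-SVP. The electronic account has three parts. The 10.4 kcal/mol of electronic energy to distort partner A, the 12.4 kcal/mol of electronic energy to distort partner B and the electronic interaction energy of -10.9 kcal/mol between them add up to the barrier of 11.9 kcal/mol in electronic energy above the separated molecules at B3LYP-D3(BJ)/def2-SVP in the gas phase. Of the two partners, the electronic distortion energy of partner B at B3LYP-D3(BJ)/def2-SVP in the gas phase, 12.4 kcal/mol, is larger than that of partner A, 10.4 kcal/mol.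

What does a surrounding continuum do to the climb? Going from the gas phase to the SMD (solvation model based on density) continuum model of acetonitrile at B3LYP-D3(BJ)/def2-SVP, in electronic energy, moves the barrier, counted from the separated molecules, by 0.2 kcal/mol, which counts as about the same. Next, going from the gas phase to the SMD (solvation model based on density) continuum model of toluene at B3LYP-D3(BJ)/def2-SVP, in electronic energy, moves the barrier, counted from the separated molecules, by 0.3 kcal/mol, which counts as about the same.

Where does the step end? The whole step carries a -28.4 kcal/mol reaction energy in free energy (harmonic, 1 M) between the separate, relaxed molecules of the two sides at ωB97M-V/def2-TZVP//B3LYP-D3(BJ)/def2-SVP in the gas phase.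

How high is the barrier in free energy? On the geometries optimised at B3LYP-D3(BJ)/def2-SVP, the saddle point's and those of the minima on both sides, the barrier in free energy (harmonic, 1 M) above the separated molecules in the gas phase comes to 23.5 kcal/mol at B3LYP-D3(BJ)/def2-SVP, 25.6 kcal/mol at B3LYP-D3(BJ)/def2-TZVP, 21.9 kcal/mol at PBE0-D3(BJ)/def2-SVP, 26.6 kcal/mol at ωB97X-D/def2-SVP and 25.9 kcal/mol at ωB97M-V/def2-TZVP. The blind forecast of 28.0 kcal/mol for the barrier in free energy (harmonic, 1 M) above the separated molecules at ωB97M-V/def2-TZVP//B3LYP-D3(BJ)/def2-SVP in the gas phase came out 2.1 kcal/mol too high.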